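Notes for later on this cycloaddition pair. In `C[N-:6][N+:4]#[C:3]C(F)(F)F` C3 carries the trifluoromethyl group, N6 carries the methyl group, and N4 stands between them with the formal plus charge, while N6 has the formal minus. In `CC(C)O[CH:9]=[CH2:1]` C9 carries the isopropoxy group through its oxygen and C1 is a bare methylene end. Two ends on each molecule, so two ways to join them.

The substituted carbon at carbon path is `C[N-:6][N+:4]#[C:3]C(F)(F)F.CC(C)O[CH:9]=[CH2:1]>>CC(C)O[C@H:9]1[C:3](C(F)(F)F)=[N:4][N:6](C)[CH2:1]1`: C3-C9 forms and N6-C1 forms. The substituted carbon at nitrogen path is `C[N-:6][N+:4]#[C:3]C(F)(F)F.CC(C)O[CH:9]=[CH2:1]>>CC(C)O[C@H:9]1[N:6](C)[N:4]=[C:3](C(F)(F)F)[CH2:1]1`: C3-C1 forms and N6-C9 forms. Either way the product holds a ring of five atoms, with N4 and N6 side by side in it.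

From the structures one would expect the trifluoromethyl group to pull electron density out of the dipole and to lower its empty orbital. The forecaster reasoned that the filled orbital of the enol ether would interact with that empty orbital. It reasoned that the filled orbital would have its largest lobe on C1 and that the empty orbital would have its largest lobe on C3. The best match should therefore join C3 to C1 and leave N6 for C9. The forecaster argued that the trifluoromethyl and isopropoxy groups would have to approach each other directly in the other pairing, and that the methyl on N6 would be the small neighbour of the isopropoxy group in this one. The forecaster expected that the substituted carbon at nitrogen path would have the clearly lower barrier, and it judged that the gap could be named as a single figure.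

The setting, unless another is named: electronic energy, ωB97M-V/def2-TZVP//B3LYP-D3(BJ)/def2-SVP, the gas phase, with a barrier measured from the separated molecules. On direction, the blind forecast that the substituted carbon at nitrogen path would have the lower barrier holds: the barrier in electronic energy above the separated molecules at ωB97M-V/def2-TZVP//B3LYP-D3(BJ)/def2-SVP in the gas phase on the substituted carbon at nitrogen path, 6.4 kcal/mol, is lower than that on the substituted carbon at carbon path, 8.8 kcal/mol. The blind forecast of 4.0 kcal/mol for the gap by which the substituted carbon at nitrogen path would lie below the other, both barriers taken in electronic energy above the separated molecules at ωB97M-V/def2-TZVP//B3LYP-D3(BJ)/def2-SVP in the gas phase, came out 1.6 kcal/mol too large, which counts as a hit.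

Next, what the two saddle points look like, one pairing at a time. The carbon-at-carbon pairing shows lengths of 2.39 Å for C3-C9 and 2.34 Å for N6-C1 at the transition state of the substituted carbon at carbon path. The charges are IAO charges and the bond orders are of Wiberg's kind, in the IAO basis, at B3LYP-D3(BJ)/def2-SVP. Within this pairing, N6-C1 and C3-C9 are about equally far along at the transition state of the substituted carbon at carbon path. The other pairing shows lengths of 2.28 Å for C3-C1 and 2.77 Å for N6-C9 at the transition state of the substituted carbon at nitrogen path. Placing both along their paths, the transition state is early in both paths.

In the calculation the substituted carbon at nitrogen path is favoured over the substituted carbon at carbon path, of the paths computed, and the barrier in electronic energy above the separated molecules at ωB97M-V/def2-TZVP//B3LYP-D3(BJ)/def2-SVP in the gas phase of the substituted carbon at nitrogen path lies 2.4 kcal/mol below that of the substituted carbon at carbon path. Worth keeping beside that: the barrier in electronic energy above the separated molecules at B3LYP-D3(BJ)/def2-SVP in the gas phase on the substituted carbon at carbon path, 3.4 kcal/mol, is higher than that on the substituted carbon at nitrogen path, -0.3 kcal/mol.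

Past the saddle points come the products, `CC(C)O[C@@H]1CN(C)N=C1C(F)(F)F` and `CC(C)O[C@@H]1CC(C(F)(F)F)=NN1C`, in the order of the paths above. On the product side, the reaction energy in electronic energy between the separate, relaxed molecules of the two sides at ωB97M-V/def2-TZVP//B3LYP-D3(BJ)/def2-SVP in the gas phase on the substituted carbon at nitrogen path, -75.0 kcal/mol, is lower than that on the substituted carbon at carbon path, -69.1 kcal/mol.

Back to the saddle points, this time for the charges on the reacting atoms. Take C3, the atom with the trifluoromethyl group: the charge on C3 at the transition state of the substituted carbon at nitrogen path, -0.09 e, is more positive than that at the transition state of the substituted carbon at carbon path, -0.12 e. The two alkene carbons in the carbon-at-carbon pairing show C9 with a charge of 0.08 e at the transition state of the substituted carbon at carbon path and C1 with a charge of -0.34 e. The same two carbons in the other pairing show C9 with a charge of 0.11 e at the transition state of the substituted carbon at nitrogen path and C1 with a charge of -0.39 e. That leaves N6, with its methyl group: the charge on N6 at the transition state of the substituted carbon at carbon path, -0.15 e, is more positive than that at the transition state of the substituted carbon at nitrogen path, -0.22 e.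

Does the charge on N6 at the transition state go along with the barrier here?

In this pair the lower barrier in electronic energy above the separated molecules at ωB97M-V/def2-TZVP//B3LYP-D3(BJ)/def2-SVP in the gas phase goes with the more negative charge on N6 at the transition state.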